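Groups on the reacting atoms, read straight off the drawing: `C[C:7](=O)[O:3]/[C:5](C)=[CH:6]\[C:1](c1ccccn1)=[O:8]>>C[C:7](=O)[O:8]/[C:1](c1ccccn1)=[CH:6]\[C:5](C)=[O:3]`. On the left, C7 is the carbonyl carbon of an acetyl group: it carries a methyl group and its own doubly bonded oxygen, and its third bond runs to O3. O3 in turn sits on C5, which also bears a methyl group and is doubly bonded to C6. C6 carries one hydrogen beside its two carbon neighbours, C5 and C1. C1 is a ketone carbon with O8 as its carbonyl oxygen, and its remaining substituent is a pyridine ring, joined through the ring carbon next to the nitrogen. So the two ends of the three-carbon chain differ: C5 has the methyl group, C1 has the pyridine ring.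

The step drawn here, read from left to right, is a 1,5-shift of an acyl group between the two oxygens of an enol ester of a 1,3-dicarbonyl compound.

Now the bonds. The acetyl group goes from O3 to O8 as a unit: O8-C7 forms and O3-C7 breaks, and C7 keeps its methyl group and its carbonyl oxygen. That is one bond made and one bond lost, with C7 swapping one oxygen partner for the other. The other four changes run through the chain between the two oxygens. O8-C1 drops to a single bond. C1-C6 rises to a double bond. C6-C5 drops to a single bond. C5-O3 rises to a double bond. Nothing is added or removed, so reactant and product are isomers, and the hydrogen on C6, the methyl group on C5 and the pyridine ring on C1 stay where they are.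

The product `C[C:5](=[O:3])/[CH:6]=[C:1](\[O:8][C:7](C)=O)c1ccccn1` is again an enol ester, now with the acetyl group on O8 and with C1 as the enol carbon bearing the pyridine ring, while C5 and O3 make up the carbonyl of a methyl ketone. O3 starts as the ester oxygen and ends as a ketone oxygen; O8 does the reverse.

How far a bond has come means the share that it has made of its change in Wiberg bond order between the path's two ends; energies are electronic, at B3LYP-D3(BJ)/def2-SVP, in the gas phase, counted from the minimum at the reactant end of the path. The step has a barrier of 13.0 kcal/mol and a reaction energy of +0.7 kcal/mol. At the saddle point O8-C7 measures 1.74 Å (bond order 0.48) and O3-C7 measures 1.75 Å (bond order 0.47). At the saddle point the two forming and breaking bonds have come 51% of their way on the mean; its class, 73 steps computed alike, has a median of 50%, with eight of ten from 49% to 51%: this step lies at the upper edge of that span, within a point of its end. Cut in two at their median reaction energy, +0.3 kcal/mol, these steps stand so: the half with the lower reaction energies has its saddle points at a median of 50%, the other half at 51%: within a point of each other: in this class the two halves do not part; this step is of the half with the higher reaction energies. Three classes computed alike, in the order of their median reaction energies, each with that median and with the median of how far the bonds have come at its saddle points: 1,461 steps of the kind a 1,3-dipolar cycloaddition of a nitrile oxide to an alkene: -34.6 kcal/mol, 26%; 54 steps of the kind a ring closure of an alpha-diazoimine to a 1,2,3-triazole: -22.4 kcal/mol, 20%; this step's own class, 73 steps: +0.3 kcal/mol, 50%. Eight of ten or more of the steps of this step's class keep within one point of its median; allow for as much on a next step of the class. At the more reliable ωB97M-V/def2-TZVP the median reaction energy for the 1,3-dipolar cycloaddition of a nitrile oxide to an alkene would be about -45 kcal/mol in place of -34.6 kcal/mol.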